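Let us write the bonds to be made beside the reaction as drawn: `C[C:4]#[N+:8][O-:7].CSC1=CC(=O)[CH:2]=[CH:3]C1=O>>CSC1=CC(=O)[C@@H:2]2[O:7][N:8]=[C:4](C)[C@@H:3]2C1=O`. C4-C3 forms, and O7-C2 forms. The triple bond C4-N8 becomes a double bond, and C3-C2 drops to a single bond. N8 and O7 stay joined, and the new ring runs C4, N8, O7, C2, C3, five atoms in all. C4 carries its methyl group into that ring.

The step drawn here, read from left to right, is a 1,3-dipolar cycloaddition of a nitrile oxide to an alkene.

We have one saddle point on the board. How high is it? And when we say "the barrier", which number do we mean, and counted from where?

We fix our convention now: energies are given in electronic energy at ωB97M-V/def2-TZVP//B3LYP-D3(BJ)/def2-SVP in the gas phase and a barrier is counted from the separated molecules, unless something else is named. The calculation finds an 8.0 kcal/mol barrier above the separated molecules, in electronic energy at ωB97M-V/def2-TZVP//B3LYP-D3(BJ)/def2-SVP in the gas phase.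

Now we walk through the kinds of energy, one at a time. Zero-point energy brings us to an 8.9 kcal/mol barrier above the separated molecules, in electronic energy with zero-point energy at ωB97M-V/def2-TZVP//B3LYP-D3(BJ)/def2-SVP in the gas phase. Enthalpy gives an 8.3 kcal/mol barrier above the separated molecules, in enthalpy at ωB97M-V/def2-TZVP//B3LYP-D3(BJ)/def2-SVP in the gas phase. With free energy we write a 20.9 kcal/mol barrier above the separated molecules, in free energy (harmonic, 1 atm) at ωB97M-V/def2-TZVP//B3LYP-D3(BJ)/def2-SVP in the gas phase. Treating the low modes after Grimme, we arrive at a 21.5 kcal/mol barrier above the separated molecules, in free energy (low modes after Grimme, 1 atm) at ωB97M-V/def2-TZVP//B3LYP-D3(BJ)/def2-SVP in the gas phase.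

What about the standard state? The standard state of a free energy for a dissolved species is the reference concentration at which that species is counted, a molar concentration in place of a gas pressure. Moving to the molar reference, the harmonic free energy is a 19.0 kcal/mol barrier above the separated molecules, in free energy (harmonic, 1 M) at ωB97M-V/def2-TZVP//B3LYP-D3(BJ)/def2-SVP in the gas phase. The low-mode free energy on that reference is a 19.6 kcal/mol barrier above the separated molecules, in free energy (low modes after Grimme, 1 M) at ωB97M-V/def2-TZVP//B3LYP-D3(BJ)/def2-SVP in the gas phase.

Now the starting point: from where do we count? Two partners can be counted as separated molecules, or from the complex that they form. From that complex the saddle point stands at a 16.1 kcal/mol barrier above the complex of the two partners, in electronic energy at ωB97M-V/def2-TZVP//B3LYP-D3(BJ)/def2-SVP in the gas phase. Counted from the complex of the two partners the barrier in electronic energy at B3LYP-D3(BJ)/def2-SVP in the gas phase is 10.8 kcal/mol higher than counted from the separated molecules. Keep basis-set superposition in mind: with a double-zeta basis, partners that sit close use each other's basis functions, so the complex and the saddle point both come out a few kcal/mol too low relative to the separated molecules. The free energy counted from the same complex is an 18.0 kcal/mol barrier above the complex of the two partners, in free energy (harmonic, 1 atm) at ωB97M-V/def2-TZVP//B3LYP-D3(BJ)/def2-SVP in the gas phase. Enthalpy from the same complex gives a 15.1 kcal/mol barrier above the complex of the two partners, in enthalpy at ωB97M-V/def2-TZVP//B3LYP-D3(BJ)/def2-SVP in the gas phase. With the low modes after Grimme we write a 17.3 kcal/mol barrier above the complex of the two partners, in free energy (low modes after Grimme, 1 atm) at ωB97M-V/def2-TZVP//B3LYP-D3(BJ)/def2-SVP in the gas phase.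

Where does the step lead? The step shows a -33.4 kcal/mol reaction energy between the minima at the two ends of the path, in electronic energy at ωB97M-V/def2-TZVP//B3LYP-D3(BJ)/def2-SVP in the gas phase. The same path shows a -23.6 kcal/mol reaction energy between the minima at the two ends of the path, in electronic energy at B3LYP-D3(BJ)/def2-SVP in the gas phase.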